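Look at what sits on the reacting atoms, and take the drawing as your guide: `O=C1CC[N+:9](=[CH2:3])[N-:5]1.CC(=O)[C:7](C)=[CH2:8]>>CC(=O)[C@@:7]1(C)[CH2:3][N:9]2CCC(=O)[N:5]2[CH2:8]1`. In the first molecule, C3 is a bare methylene end, doubly bonded to the ring nitrogen N9, which carries the plus charge. N5 carries the minus charge and sits next to the ring carbonyl group. In the second molecule, C8 is a methylene end too, while C7 bears a methyl group and an acetyl group.

As drawn, from left to right, this step is a 1,3-dipolar cycloaddition of an azomethine imine to an alkene.

Which bonds change? Two bonds form, C3-C7 and N5-C8. C3-N9 drops to a single bond, and C7-C8 drops to a single bond.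

How high should the barrier be? The forecaster reasoned that this dipole was reactive and that the alkene was activated. It expected the quaternary carbon forming at C7 to raise the barrier. And the energy released? The forecaster reasoned that two pi bonds would become two sigma bonds and that the formal charges would be quenched, so the step should run downhill. It expected the lost ketone conjugation and the quaternary carbon to trim that release.

Now you need a convention for the numbers. The setting, unless another is named: electronic energy, ωB97M-V/def2-TZVP//B3LYP-D3(BJ)/def2-SVP, the gas phase, with a barrier measured from the separated molecules.

So how high is the saddle point? The calculation gives a 5.6 kcal/mol barrier in electronic energy above the separated molecules at ωB97M-V/def2-TZVP//B3LYP-D3(BJ)/def2-SVP in the gas phase. The blind forecast of 14.0 kcal/mol for the barrier in electronic energy above the separated molecules at ωB97M-V/def2-TZVP//B3LYP-D3(BJ)/def2-SVP in the gas phase came out 8.4 kcal/mol too high.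

That is one number of several, so walk through the kinds of energy. Put in the zero-point energy and you arrive at a 7.3 kcal/mol barrier in electronic energy with zero-point energy above the separated molecules at ωB97M-V/def2-TZVP//B3LYP-D3(BJ)/def2-SVP in the gas phase. Enthalpy comes next, with a 6.7 kcal/mol barrier in enthalpy above the separated molecules at ωB97M-V/def2-TZVP//B3LYP-D3(BJ)/def2-SVP in the gas phase. Free energy then brings a 21.3 kcal/mol barrier in free energy (harmonic, 1 atm) above the separated molecules at ωB97M-V/def2-TZVP//B3LYP-D3(BJ)/def2-SVP in the gas phase.

What about the soft vibrations? The treatment after Grimme places each vibration's entropy between that of a harmonic oscillator and that of a free rotor, the softer the vibration the closer to the rotor, while zero-point energy and enthalpy stay harmonic. With it you have a 21.3 kcal/mol barrier in free energy (low modes after Grimme, 1 atm) above the separated molecules at ωB97M-V/def2-TZVP//B3LYP-D3(BJ)/def2-SVP in the gas phase. Change the standard state and you reach a 19.4 kcal/mol barrier in free energy (harmonic, 1 M) above the separated molecules at ωB97M-V/def2-TZVP//B3LYP-D3(BJ)/def2-SVP in the gas phase, or, with the Grimme treatment, a 19.4 kcal/mol barrier in free energy (low modes after Grimme, 1 M) above the separated molecules at ωB97M-V/def2-TZVP//B3LYP-D3(BJ)/def2-SVP in the gas phase.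

From where do you count, though? Start the count elsewhere and you get a 16.3 kcal/mol barrier in electronic energy above the complex of the two partners at ωB97M-V/def2-TZVP//B3LYP-D3(BJ)/def2-SVP in the gas phase. In free energy, the calculation has an 18.6 kcal/mol barrier in free energy (harmonic, 1 atm) above the complex of the two partners at ωB97M-V/def2-TZVP//B3LYP-D3(BJ)/def2-SVP in the gas phase, and with the low modes after Grimme it has a 17.9 kcal/mol barrier in free energy (low modes after Grimme, 1 atm) above the complex of the two partners at ωB97M-V/def2-TZVP//B3LYP-D3(BJ)/def2-SVP in the gas phase. How far apart do the two zeros lie? Counted from the complex of the two partners the barrier in electronic energy at B3LYP-D3(BJ)/def2-SVP in the gas phase is 13.3 kcal/mol higher than counted from the separated molecules. Keep basis-set superposition in mind: with a double-zeta basis, partners that sit close use each other's basis functions, so the complex and the saddle point both come out a few kcal/mol too low relative to the separated molecules.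

Where does the step lead? The path ends give a reaction energy of -29.2 kcal/mol in electronic energy between the minima at the two ends of the path at ωB97M-V/def2-TZVP//B3LYP-D3(BJ)/def2-SVP in the gas phase. Beside it stands a reaction energy of -24.0 kcal/mol in electronic energy between the minima at the two ends of the path at B3LYP-D3(BJ)/def2-SVP in the gas phase. The separate molecules give a reaction energy of -43.6 kcal/mol in electronic energy between the separate, relaxed molecules of the two sides at ωB97M-V/def2-TZVP//B3LYP-D3(BJ)/def2-SVP in the gas phase. The blind forecast of -38.0 kcal/mol for the reaction energy in electronic energy between the separate, relaxed molecules of the two sides at ωB97M-V/def2-TZVP//B3LYP-D3(BJ)/def2-SVP in the gas phase came out 5.6 kcal/mol too high.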